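Let us begin with what the forecaster could see: the structures, the bonds that change, the level, the medium and the question asked. What it could not see was any number from the calculation. You start from the same seat. Look at the step as drawn: `O=[S@:1]1[CH2:3][CH:8]=[CH:5][C@H:6](c2ccc(F)cc2)[O:9]1>>O=[S:1]=[O:9].Fc1ccc(/[CH:6]=[CH:5]/[CH:8]=[CH2:3])cc1`. The step drawn here, read from left to right, is a retro-hetero-Diels-Alder loss of sulfur dioxide from a sultine to a diene.

Read the left side with me. The ring has six atoms: S1, C3, C8, C5, C6 and O9. S1 carries a second oxygen outside the ring, C6 carries the fluorophenyl group, and C3 is a methylene end. Which bonds must go? C3-S1 and C6-O9 break. On the right you find sulfur dioxide, which holds S1 and O9, and a diene running through C3, C8, C5 and C6, with the aryl group on C6. C8-C5 drops to a single bond, while C3-C8 and C5-C6 each rise to a double bond. O9-S1 rises to a double bond as well.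

What would you reason from there? The forecaster reasoned that C6 was benzylic and that loosening C6-O9 should build positive or radical character for the aryl ring to spread out. It expected C6-O9 to stretch readily for that reason. The forecaster judged that C3-S1 would stretch less relative to its own starting length and yet stand absolutely longer. It thought carbon-sulfur bonds long from the outset, with a large soft sulfur at one end. The forecaster assumed that conjugation between the aryl ring and the new diene would ease the barrier. It also expected help from a weak carbon-oxygen bond to the sulfinyl oxygen. The forecaster reasoned that the step would gain conjugation and release a stable small molecule. The forecaster concluded that the transition state should be central.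

Now to the calculation. How high is the climb? The level is ωB97M-V/def2-TZVP//B3LYP-D3(BJ)/def2-SVP in the gas phase and the energies are given in electronic energy, unless something else is named; a barrier is counted from the reactant at its lowest located minimum. For the whole step the calculation arrives at a reaction energy of 6.5 kcal/mol in electronic energy between the separate, relaxed molecules of the two sides at ωB97M-V/def2-TZVP//B3LYP-D3(BJ)/def2-SVP in the gas phase. The climb itself comes out as a 20.8 kcal/mol barrier in electronic energy above the reactant at its lowest located minimum at ωB97M-V/def2-TZVP//B3LYP-D3(BJ)/def2-SVP in the gas phase. The blind forecast of 19.0 kcal/mol for the barrier in electronic energy above the reactant at its lowest located minimum at ωB97M-V/def2-TZVP//B3LYP-D3(BJ)/def2-SVP in the gas phase came out 1.8 kcal/mol too low, which counts as a hit.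

The saddle point has a single imaginary frequency of 329i cm-1. Take the bond to sulfur. The path opens with C3-S1 measuring 1.85 Å at the reactant end of the path and reaches C3-S1 measuring 2.17 Å at the transition state. The forecast of 2.30 Å for C3-S1 came out 0.13 Å too long, which counts as a hit.

Now the carbon-oxygen bond. On this side you meet C6-O9 measuring 1.44 Å at the reactant end of the path and then C6-O9 measuring 1.97 Å at the transition state. The forecast of 2.10 Å for C6-O9 came out 0.13 Å too long, which counts as a hit.

How far have the bonds come? The bond orders are of Wiberg's kind, in the IAO basis and the charges are IAO charges, at B3LYP-D3(BJ)/def2-SVP. The optimised structure has C3-S1 with a bond order of 0.51 at the transition state and C6-O9 with a bond order of 0.39. Among the bonds that change order you find C3-C8 with a bond order of 1.30 and C5-C6 with a bond order of 1.29. Next to them stand C8-C5 with a bond order of 1.55 and O9-S1 with a bond order of 1.08.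

Look at the atoms that end up in sulfur dioxide. The oxygen has -0.57 e on O9 at the reactant end of the path and then -0.69 e on O9 at the transition state. For sulfur you have 1.25 e on S1 at the reactant end of the path and then 1.26 e on S1 at the transition state.

What does the imaginary mode do? C3-S1 makes up 29% of the stretching of the two breaking bonds in the imaginary mode, and C6-O9 makes up 71% of the stretching of the two breaking bonds in the imaginary mode.

Now put the two breaking bonds on a common scale. C3-S1 has made 43% of its change in bond order at the transition state, and C6-O9 has made 59% of its change in bond order. The two breaking bonds have made 51% of their change in bond order on average, with a synchronicity of 0.84 at the transition state. The blind forecast that the transition state would be central holds: the saddle point is central.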